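One bond has to be made in `CO[C:5](=[O:9])[CH-:4][N+:2]#[C:3]c1cc(F)cc(F)c1>>CO[c:5]1[o:9][c:3](-c2cc(F)cc(F)c2)[n:2][cH:4]1`: C3-O9 forms. The step drawn here, read from left to right, is a ring closure of a C-acyl nitrile ylide to an oxazole. None has to be broken. In the open-chain reactant, O9 is the carbonyl oxygen of the ester group on C5, and C3 carries the aryl ring with its two fluorines. N2 bears the formal positive charge and C4 the formal negative one.

What does the new bond do to its neighbours in the drawing? C5-O9 drops to a single bond, N2-C3 drops from a triple to a double bond and C4-C5 rises to a double bond. The product ring has five atoms: O9, C3, N2, C4 and C5.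

Where does the geometry come from, and what stands between the two ends? The saddle point and the minima on both sides were optimised at B3LYP-D3(BJ)/def2-SVP, and every other level here is a single point on those geometries. The level is B3LYP-D3(BJ)/def2-SVP in the gas phase, the energies are given in electronic energy and a barrier is counted from the reactant at its lowest located minimum, unless something else is named. The ring closure meets a barrier of 6.2 kcal/mol at B3LYP-D3(BJ)/def2-SVP in the gas phase, in electronic energy, above the reactant at its lowest located minimum. From one end of the step to the other, the calculation finds a reaction energy of -25.1 kcal/mol at B3LYP-D3(BJ)/def2-SVP in the gas phase, in electronic energy, between the reactant and the product, each at its lowest located minimum.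

What is still open is how far these two numbers differ from level to level. Three names of functional remain, the second and third with two basis sets each, and they come here in turn.

What does the first name give? This single point has a barrier of 6.6 kcal/mol at B3LYP/6-31G(d)//B3LYP-D3(BJ)/def2-SVP in the gas phase, in electronic energy, above the reactant at its lowest located minimum. For the two ends it has a reaction energy of -25.5 kcal/mol at B3LYP/6-31G(d)//B3LYP-D3(BJ)/def2-SVP in the gas phase, in electronic energy, between the reactant and the product, each at its lowest located minimum. Going from B3LYP-D3(BJ)/def2-SVP to B3LYP/6-31G(d)//B3LYP-D3(BJ)/def2-SVP, in electronic energy in the gas phase, moves the barrier, counted from the reactant at its lowest located minimum, by 0.4 kcal/mol: the two values count as about the same.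

And the second name, with its first basis set? Here the ring closure meets a barrier of 7.5 kcal/mol at M06-2X/6-311+G(d,p)//B3LYP-D3(BJ)/def2-SVP in the gas phase, in electronic energy, above the reactant at its lowest located minimum. The two ends stand apart by a reaction energy of -31.0 kcal/mol at M06-2X/6-311+G(d,p)//B3LYP-D3(BJ)/def2-SVP in the gas phase, in electronic energy, between the reactant and the product, each at its lowest located minimum. Going from B3LYP-D3(BJ)/def2-SVP to M06-2X/6-311+G(d,p)//B3LYP-D3(BJ)/def2-SVP, in electronic energy in the gas phase, raises the barrier, counted from the reactant at its lowest located minimum, by 1.3 kcal/mol.

What happens with its second basis set? The saddle point now stands at a barrier of 7.4 kcal/mol at M06-2X/def2-TZVP//B3LYP-D3(BJ)/def2-SVP in the gas phase, in electronic energy, above the reactant at its lowest located minimum. The ends of the step show a reaction energy of -31.5 kcal/mol at M06-2X/def2-TZVP//B3LYP-D3(BJ)/def2-SVP in the gas phase, in electronic energy, between the reactant and the product, each at its lowest located minimum. Going from B3LYP-D3(BJ)/def2-SVP to M06-2X/def2-TZVP//B3LYP-D3(BJ)/def2-SVP, in electronic energy in the gas phase, raises the barrier, counted from the reactant at its lowest located minimum, by 1.2 kcal/mol.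

Then the third name, again with two basis sets. With the first of them, the step has a barrier of 7.3 kcal/mol at ωB97X-D/6-311+G(d,p)//B3LYP-D3(BJ)/def2-SVP in the gas phase, in electronic energy, above the reactant at its lowest located minimum. Its two ends show a reaction energy of -29.2 kcal/mol at ωB97X-D/6-311+G(d,p)//B3LYP-D3(BJ)/def2-SVP in the gas phase, in electronic energy, between the reactant and the product, each at its lowest located minimum. Going from B3LYP-D3(BJ)/def2-SVP to ωB97X-D/6-311+G(d,p)//B3LYP-D3(BJ)/def2-SVP, in electronic energy in the gas phase, raises the barrier, counted from the reactant at its lowest located minimum, by 1.1 kcal/mol.

What remains is the second basis set of that name. The ring closure meets a barrier of 7.4 kcal/mol at ωB97X-D/def2-TZVP//B3LYP-D3(BJ)/def2-SVP in the gas phase, in electronic energy, above the reactant at its lowest located minimum. Reactant and product stand apart by a reaction energy of -29.9 kcal/mol at ωB97X-D/def2-TZVP//B3LYP-D3(BJ)/def2-SVP in the gas phase, in electronic energy, between the reactant and the product, each at its lowest located minimum. Going from B3LYP-D3(BJ)/def2-SVP to ωB97X-D/def2-TZVP//B3LYP-D3(BJ)/def2-SVP, in electronic energy in the gas phase, raises the barrier, counted from the reactant at its lowest located minimum, by 1.2 kcal/mol.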